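The bonds to be made and broken stand between the labelled atoms of `CS[C:4]1=[C:3](C)[C@H:8]2[C:5](=O)[O:11][C@@H:7]1[CH:10]=[CH:6]2>>O=[C:5]=[O:11].CS[c:4]1[cH:7][cH:10][cH:6][cH:8][c:3]1C`. As drawn, from left to right, this step is a retro-Diels-Alder loss of carbon dioxide from the bicyclic adduct of a 2-pyrone and an alkyne.

The adduct is a bicycle with two bridgehead carbons, C7 and C8, each bearing one hydrogen. Three bridges of two atoms each join these bridgeheads. One bridge is the carbon-carbon double bond C3-C4, in which C4 is attached to C7 and C3 is attached to C8. C4 carries a methylthio group, joined through sulfur, and C3 carries a methyl group. Another bridge is the carbon-carbon double bond C6-C10, in which C10 is attached to C7 and C6 is attached to C8; C6 and C10 each bear one hydrogen. The remaining bridge is an ester unit: its carbonyl carbon C5 is attached to C8, and its ring oxygen O11 is attached to C7. Any two bridges, with both bridgeheads, make up a six-membered ring, which gives three such rings in the drawing.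

Two bonds break: C8-C5 and C7-O11. These are the two links that tie the ester bridge to the bridgeheads. No two atoms that are unconnected in the adduct become bonded in the products, and every other change is one of bond order. C8-C6, C8-C3, C10-C7 and C7-C4 gain double-bond character. C3-C4 and C6-C10, drawn as double bonds in the adduct, end as bonds of the new ring. O11-C5 rises to a double bond.

The new ring in `CS[c:4]1[cH:7][cH:10][cH:6][cH:8][c:3]1C` is a benzene ring of the six carbons C3, C4, C7, C10, C6 and C8, with the methylthio group on C4 and the methyl group on the adjacent C3. C5 now bears two doubly bonded oxygens, as carbon dioxide.

Both barriers count from the reactant at its lowest located minimum, at B3LYP-D3(BJ)/def2-SVP, with geometries and harmonic frequencies of that level, as an ideal gas at 298.15 K and 1 atm; in this class one molecule passes through the saddle point. The Gibbs free energy of activation is the electronic barrier plus the changes in zero-point energy and thermal enthalpy, plus the entropy term, which is minus the temperature times the change in entropy. A correction of -2.1 kcal/mol leads from 15.7 kcal/mol in electronic energy to 13.6 kcal/mol in free energy. One molecule keeps its translation and nearly all its rotation: the entropy term alone comes to -0.4 kcal/mol. 163 reactions of the class are counted: their median correction is -1.9 kcal/mol, and four of five run from -2.2 kcal/mol to -1.5 kcal/mol; here it lies inside that range. For a further reaction of the class: its electronic barrier less 1.9 kcal/mol, margin 0.4 kcal/mol: enough in at least four of five counted reactions. 15.7 kcal/mol less 1.9 kcal/mol leaves 13.8 kcal/mol; computed: 13.6 kcal/mol; the gap, 0.2 kcal/mol, lies inside the margin.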